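`c1csc([C:3]#[N+:2][O-:7])c1.CCC[CH:5]=[CH2:6]`

Five atoms make up the ring in which the bonds change: C3, N2, O7, C5 and C6. The reaction as drawn is `c1csc([C:3]#[N+:2][O-:7])c1.CCC[CH:5]=[CH2:6]>>CCC[C@H:5]1[O:7][N:2]=[C:3](c2cccs2)[CH2:6]1`. As drawn, from left to right, this step is a 1,3-dipolar cycloaddition of a nitrile oxide to an alkene.

Take nothing from that name; read the drawing. In the thiophene partner, a ring carbon holds C3, C3 is triply bonded to N2, and N2, with a formal positive charge, holds O7, with a formal negative charge. In the alkene, C5 carries the propyl chain and one hydrogen, and is double-bonded to the methylene end C6. On the right of the arrow, C3 is bonded to C6 and O7 to C5, so a new ring closes through all five atoms. The thiophene ring stays on C3 and the propyl chain on C5. C6 is now a methylene group between C3 and C5.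

Two bonds form: C3-C6 and O7-C5. C6-C5 drops to a single bond, and C3-N2 is drawn double where it was drawn triple. The drawing names the atoms that end up joined; it gives no length and no energy. For those, the terms of the account need stating. Bond orders are Wiberg bond orders in the IAO basis. The setting, unless another is named: electronic energy, B3LYP-D3(BJ)/def2-SVP, the gas phase, with a barrier measured from the complex of the two partners. Along the path the bonds change in one stage.

Where does the transition state lie? The transition state is reached at 31% of the stretch of the path in which the bonds change.

How far apart do the atoms of C3-C6 and O7-C5 stand at that saddle point? 31% into the stretch of the path in which the bonds change, the electronic energy at B3LYP-D3(BJ)/def2-SVP in the gas phase stands at 14.5 kcal/mol above the complex of the two partners; C3-C6 is 2.22 Å long (bond order 0.29), O7-C5 is 2.39 Å long (0.20).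

And how far has the bond making come there? The two forming bonds have made 25% of their change in bond order at the transition state, on average: by that measure (under 40% early, over 60% late) it is early; where it lies on the way, in per cent of the stretch, is another measure.

How high is the climb? The calculation puts it at a barrier of 14.5 kcal/mol at B3LYP-D3(BJ)/def2-SVP in the gas phase, in electronic energy, above the complex of the two partners. Beside it stands a barrier of 17.0 kcal/mol at ωB97M-V/def2-TZVP//B3LYP-D3(BJ)/def2-SVP in the gas phase, in electronic energy, above the complex of the two partners.

Then what of C3-C6 and O7-C5 on the other side of the transition state? 97% into the stretch of the path in which the bonds change, the electronic energy at B3LYP-D3(BJ)/def2-SVP in the gas phase stands at 28.4 kcal/mol below the complex of the two partners; C3-C6 is 1.56 Å long (bond order 0.97), O7-C5 is 1.65 Å long (0.82).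

Is that all? The path goes on beyond the point at 97% of that stretch: the energy there is still 11.3 kcal/mol above the minimum at the product end of the path. The calculation gives a reaction energy of -39.7 kcal/mol at B3LYP-D3(BJ)/def2-SVP in the gas phase, in electronic energy, between the minima at the two ends of the path. This step's reaction energy is better taken from ωB97M-V/def2-TZVP, which on the same geometries gives -48.5 kcal/mol.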